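Take the two molecules as drawn and look at what sits on the atoms that react: `O=[C:9]=[CH:7]F.C1CO[CH:2]=[CH:6]C1>>O=[C:9]1[C@H:7](F)[C@H:6]2CCCO[C@@H:2]12`. As drawn, from left to right, this step is a [2+2] cycloaddition of a ketene with an alkene to a cyclobutanone.

Start with the ketene. What does C9 carry? It has a double bond to its oxygen and a double bond to C7, and it bears no hydrogen. And C7? That carbon bears one fluorine and one hydrogen.

Now turn to the alkene, which you find inside a six-membered ring made up of one oxygen, three methylene groups and the two carbons of the double bond. What sits on those two carbons? C2 bears one hydrogen and is bonded directly to the ring oxygen. C6 bears one hydrogen and is bonded to a methylene group of the ring.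

Which bonds change? Two bonds form, and each joins a carbon of the ketene to a carbon of the alkene. C7-C6 forms, linking the carbon that bears fluorine to the carbon that bears the methylene group. C9-C2 forms, linking the carbon that bears the ketene oxygen to the carbon next to the ring oxygen. What becomes of the double bonds between these atoms? C7-C9 drops to a single bond, and C2-C6 drops to a single bond. The double bond from C9 to its oxygen stays as drawn.

What is new in the product? You now have a four-membered ring of C9, C7, C6 and C2, and it shares two carbons with the six-membered ring. C9 is a ring ketone carbon, C7 keeps its fluorine and hydrogen, and C2 and C6 each keep their hydrogen.

B3LYP-D3(BJ)/def2-SVP for energies, geometries and harmonic frequencies alike, ideal gases at 298.15 K and 1 atm each; in this class two molecules meet at the saddle point, and barriers count from the separated molecules. Added here are the changes in zero-point energy and thermal enthalpy and the entropy term, which is minus the temperature times the change in entropy. The barrier goes from 13.3 kcal/mol in electronic energy to 27.8 kcal/mol in free energy: by +14.5 kcal/mol. By itself the entropy term is +14.0 kcal/mol: two molecules that moved freely are one unit at the saddle point, and that motion is now vibration. Over 86 counted reactions of the class: a median of +14.1 kcal/mol, +12.9 kcal/mol to +14.9 kcal/mol for four in five; here it lies inside that range. A margin of 1.2 kcal/mol around the electronic barrier plus 14.1 kcal/mol took in at least four in five of these reactions: keep it for a further reaction. This reaction's own sum, 27.4 kcal/mol, misses the computed 27.8 kcal/mol by 0.4 kcal/mol: inside the margin.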